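A methyl group on the nitrogen of one molecule, an amino and a hydroxyl group on one carbon of the other: these are the groups at the reacting atoms of `C[N:4]=[CH2:1].N[C:2](O)=[CH2:7]>>C[N:4]1[CH2:1][CH2:7][C:2]1(N)O`. A class here gathers steps in which the same bonds change; in this step a carbon-carbon bond forms, a carbon-nitrogen bond forms, a carbon-carbon double bond becomes a single bond and a carbon-nitrogen double bond becomes a single bond; its fellow members are steps that start from two molecules, from a public data set, recomputed here. The class takes in which changing bonds share an atom and leaves out all else in a structure; in size the members go up to 10 non-hydrogen atoms.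

What are the two molecules? N4 and C1 share the double bond of the imine `C[N:4]=[CH2:1]`, and C1 is a methylene end. C2 and C7 share the double bond of the enol `N[C:2](O)=[CH2:7]`, and C7 is a methylene end as well. Neither N4 nor C2 carries a hydrogen.

Which bonds change? C1-C7 forms between the two methylene ends. N4-C2 forms between the imine nitrogen and the carbon that holds the amino and hydroxyl groups. C2-C7 drops to a single bond, and C1-N4 drops to a single bond. At the saddle point the reacting atoms form a ring of four atoms.

What is new in the product `C[N:4]1[CH2:1][CH2:7][C:2]1(N)O`? It has a saturated ring of three carbons and one nitrogen, closed by the two new bonds. C2 now bears its amino and hydroxyl groups beside two ring bonds, and N4 bears its methyl group beside two ring bonds.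

On geometries from B3LYP-D3(BJ)/def2-SVP throughout: electronic energies in the gas phase, with barriers from the separated molecules. At B3LYP/def2-SVP this step's barrier is 45.2 kcal/mol, at B3LYP-D3(BJ)/def2-SVP 39.3 kcal/mol: a move by -5.9 kcal/mol. Eight of ten of the 85 steps of its class computed alike show a move between -8.4 kcal/mol and -5.9 kcal/mol, with a median of -7.2 kcal/mol: this step lies at the upper edge of that span. The barrier at B3LYP/def2-SVP with the class's median added came within 1.3 kcal/mol of the barrier at B3LYP-D3(BJ)/def2-SVP in eight of ten or more of these steps: allow for as much on a next step of the class. With nothing added this step's barrier at B3LYP/def2-SVP lies 5.9 kcal/mol from the one at B3LYP-D3(BJ)/def2-SVP; the class's median brings it to 38.0 kcal/mol, which is 1.3 kcal/mol off: within the allowance. The 85 steps counted include this step.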